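`O=[c:4]1[o:7][c:2](-c2cccc(-c3ccc(Br)cc3)c2)[n:9][s:3]1`

Start with what hangs on the ring. C2 carries a biaryl group: a benzene ring with a para-bromophenyl ring at its meta position. Besides that group, C2 is bonded to N9 and O7. C4 is the carbonyl carbon: it bears the exocyclic oxygen and sits between O7 and S3. S3 is bonded to N9. The drawn ring has five members.

Written out, the step is `O=[c:4]1[o:7][c:2](-c2cccc(-c3ccc(Br)cc3)c2)[n:9][s:3]1>>O=[C:4]=[O:7].Brc1ccc(-c2cccc([C:2]#[N+:9][S-:3])c2)cc1`. The step drawn here, read from left to right, is a loss of carbon dioxide from a 1,3,4-oxathiazol-2-one to a nitrile sulfide. Two ring bonds break, C2-O7 and S3-C4. Carbon dioxide leaves with C4 and O7, and the nitrile sulfide keeps C2, N9 and S3.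

The forecaster reasoned that a bond from sulfur to a carbonyl carbon should be long and weak. It thought that sulfur should readily carry negative charge as it departs. It argued that C2-O7 should be shorter and stronger. The forecaster concluded that S3-C4 would stretch ahead of C2-O7 on one path, with a single transition state and no intermediate. The forecaster argued that the products should lie well above the ring in electronic energy, and it expected a transition state displaced toward the product side. The forecaster guessed a barrier height from the heating that the step should need.

Now for the path itself. Energies are given in electronic energy at B3LYP-D3(BJ)/def2-SVP in the gas phase, unless something else is named, and a barrier is counted from the minimum at the reactant end of the path. Bond orders are Wiberg bond orders in the IAO basis. The two bonds to watch are C2-O7 and S3-C4: 1% into the stretch of the path in which the bonds change, the electronic energy at B3LYP-D3(BJ)/def2-SVP in the gas phase stands at 6.6 kcal/mol above the minimum at the reactant end of the path; C2-O7 is 1.45 Å long (bond order 0.96), S3-C4 is 1.85 Å long (0.98). Taking the path as a whole, the blind forecast that the path would run in one stage holds: the path runs in one stage.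

Where does the transition state lie? The transition state comes at 49% of the stretch of the path in which the bonds change. The blind forecast that the transition state would be late holds: judged by how far the bond changes have come, the transition state is late. The climb to the transition state comes out as a 34.1 kcal/mol barrier in electronic energy above the minimum at the reactant end of the path at B3LYP-D3(BJ)/def2-SVP in the gas phase. Beside it stands a 41.8 kcal/mol barrier in electronic energy above the minimum at the reactant end of the path at ωB97M-V/def2-TZVP//B3LYP-D3(BJ)/def2-SVP in the gas phase. On the height of that climb, the blind forecast of 32.0 kcal/mol for the barrier in electronic energy above the minimum at the reactant end of the path at B3LYP-D3(BJ)/def2-SVP in the gas phase was 2.1 kcal/mol too low.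

Do the two ring bonds change together or one after the other? The blind forecast that S3-C4 would change before C2-O7 along the path does not hold: along the path C2-O7 changes before S3-C4. In numbers, C2-O7 reaches half of its change at 33% of the stretch of the path in which the bonds change, and S3-C4 reaches half of its change at 48% of that stretch.

Then look again at C2-O7 and S3-C4: 73% into the stretch of the path in which the bonds change, the electronic energy at B3LYP-D3(BJ)/def2-SVP in the gas phase stands at 28.7 kcal/mol above the minimum at the reactant end of the path; C2-O7 is 2.29 Å long (bond order 0.07), S3-C4 is 2.45 Å long (0.26). At 73% of that stretch the path is not yet at its end: the energy there lies 19.9 kcal/mol above the minimum at the product end of the path. The calculation gives an 8.8 kcal/mol reaction energy in electronic energy between the minima at the two ends of the path at B3LYP-D3(BJ)/def2-SVP in the gas phase.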